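The phenoxy member is drawn as `c1ccc(O[C:9]2=[CH:2][CH2:6]O[CH2:5]2)cc1>>c1ccc(O[c:9]2[cH:2][cH:6]o[cH:5]2)cc1.[H][H]`, and the 3-pyridyl member as `c1cncc([C:9]2=[CH:2][CH2:6]O[CH2:5]2)c1>>c1cncc(-[c:9]2[cH:2][cH:6]o[cH:5]2)c1.[H][H]`.

Read from left to right, both reactions drawn here are of one class: each is a loss of dihydrogen from a five-membered ring (a 1,4-elimination across the ring).

The single change between the two structures is the group on C9: the phenoxy member carries there an oxygen atom bearing a phenyl ring, and the 3-pyridyl member a pyridine ring bonded directly through one of its carbons. The rest of the two reactants is identical. Each is a dihydrofuran, a five-membered ring of C9, C2, C6, an unlabelled oxygen and C5, with a double bond between C9 and C2. C5 and C6 are methylene carbons, each bonded to the ring oxygen. In both reactions H5-C5 breaks, C6-H6 breaks and H5-H6 forms, joining the two hydrogens from the carbons on either side of the ring oxygen. Within the ring, C9-C2 drops to a single bond, C5-C9 rises to a double bond and C2-C6 rises to a double bond. None of the bonds to hydrogen that break involves C9. The atom bearing the group is bonded directly to C5, which gives up H5, and stands two bonds from C6, by way of C2, which gives up H6. The products are dihydrogen and a furan that keeps the group on C9.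

Either member's barrier starts from the reactant at its lowest located minimum; which barrier is the lower is said only for gaps over 1.0 kcal/mol; every barrier below is an electronic energy in the gas phase; the energies at both levels rest on the geometries optimised at B3LYP-D3(BJ)/def2-SVP.

At M06-2X/def2-TZVP the calculation gives 57.5 kcal/mol for the phenoxy member and 55.8 kcal/mol for the 3-pyridyl member; between the two lies a gap of 1.7 kcal/mol, the 3-pyridyl member being the lower.

At ωB97M-V/def2-TZVP the barrier is 55.9 kcal/mol for the phenoxy member and 54.1 kcal/mol for the 3-pyridyl member; the gap is 1.8 kcal/mol, and the lower barrier is the 3-pyridyl member's.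

The change from M06-2X/def2-TZVP to ωB97M-V/def2-TZVP moves the phenoxy member's barrier by -1.6 kcal/mol and the 3-pyridyl member's by -1.7 kcal/mol; the 3-pyridyl member's barrier less the phenoxy member's makes a gap of -1.7 kcal/mol before the change and of -1.8 kcal/mol after, a move of 0.1 kcal/mol.

Across 213 counted pairs of 178 reactions in this class, the sizes of the moves have these medians: 1.1 kcal/mol for a barrier, 0.1 kcal/mol for a gap; for eight of ten gaps the move is 0.2 kcal/mol or less; among the 75 pairs with a called gap at M06-2X/def2-TZVP the order is the same at ωB97M-V/def2-TZVP for 65, the other way round for none and too close to call for 10; this pair is among those counted.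

When a further pair of the class is taken up, the estimate of the gap at ωB97M-V/def2-TZVP is the gap at M06-2X/def2-TZVP, to within 0.2 kcal/mol in eight cases of ten; a single barrier is another matter: its median move, 1.1 kcal/mol, is at least twice the gap's, 0.1 kcal/mol; the 0.2 kcal/mol comes from the spread of the gaps' moves and holds nothing of the error of either level.

With 0.1 kcal/mol, the move of this pair's gap lies within the 0.2 kcal/mol that eight of ten keep; the pair's order holds: the 3-pyridyl member has the lower barrier at M06-2X/def2-TZVP and at ωB97M-V/def2-TZVP.

How often such an estimate holds was counted on some computed cases of the class; for further cases it may hold less often.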